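What happens to the barrier of a four-membered ring closure when one methyl group on the carbon skeleton is exchanged for an amino group? The two reactions to compare are `C[C:5](=[CH:1]\N)/[C:9](N)=[CH:8]\N>>C[C:5]1=[C:9](N)[CH:8](N)[CH:1]1N` for the amino member and `C[C:9](=[CH:8]/N)/[C:5](C)=[CH:1]/N>>C[C:9]1=[C:5](C)[CH:1](N)[CH:8]1N` for the methyl member. In each, a chain of four carbon atoms, C1, C5, C9 and C8, carries an amino group on either terminal carbon and a methyl group on C5. The ends of the chain join as the C1-C8 bond forms, and a ring of four atoms results. C9-C8 drops to a single bond, C5-C1 drops to a single bond, and C9-C5 rises to a double bond. The varied group stands on C9. This atom is an inner carbon of the chain: it takes no part in the new bond itself, it is the direct neighbour of C8, and two of the bonds that change order meet at it. How high is the barrier in each member, how far has the new bond come at each transition state, and where does each step end?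

A convention for the energies comes before the numbers: unless something else is named, an energy here is an electronic energy at ωB97M-V/def2-TZVP on geometries from B3LYP-D3(BJ)/def2-SVP in the gas phase, and a barrier is counted from the minimum at the reactant end of the path. The calculation gives the effect of the exchange directly: from the methyl member to the amino member the barrier in electronic energy above the minimum at the reactant end of the path at ωB97M-V/def2-TZVP//B3LYP-D3(BJ)/def2-SVP in the gas phase goes down by 5.4 kcal/mol, from 41.9 kcal/mol to 36.5 kcal/mol.

The next thing to ask about is the transition state of each member, whose reacting atoms form a ring of four atoms. A word on the scale is needed here: by bond order is meant the Wiberg bond order in the IAO basis, at B3LYP-D3(BJ)/def2-SVP. The bond that closes the ring touches the neighbour of the varied position, and for it the calculation finds that the share of its change in bond order that C1-C8 has made at the transition state of the methyl member, 49%, and the share of its change in bond order that C8-C1 has made at the transition state of the amino member, 47%, are about the same. As for the place of the saddle point along the path, the transition state is central in both members.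

There remains the question of where each step ends. According to the calculation, the reaction energy in electronic energy between the minima at the two ends of the path at ωB97M-V/def2-TZVP//B3LYP-D3(BJ)/def2-SVP in the gas phase for the methyl member, 8.1 kcal/mol, is higher than that for the amino member, 2.4 kcal/mol.

The barriers can also be taken from the method that supplied the geometries. For the methyl member the calculation gives a barrier of 40.5 kcal/mol in electronic energy above the minimum at the reactant end of the path at B3LYP-D3(BJ)/def2-SVP in the gas phase for the methyl member. For the amino member it gives a barrier of 34.4 kcal/mol in electronic energy above the minimum at the reactant end of the path at B3LYP-D3(BJ)/def2-SVP in the gas phase for the amino member.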